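What could the forecaster see? Two drawn reactants, one drawn product, the bonds that change, and the method to be used. What could it not see? Any energy, any length, any bond order. I want to walk the same road, then check each stop.

I begin with the drawing. The reaction is `C/[N:8]=[N:5]/[C-:6]=[NH2+].[CH4:4]>>C[N:8](/[N:5]=[CH:6]/N)[CH3:4]`. To fix the names: partner A is `C/[N:8]=[N:5]/[C-:6]=[NH2+]`, which bears N5, C6 and N8, and partner B is `[CH4:4]`, which bears C4 and H4. On partner A, N8 carries a methyl group and is doubly bonded to N5. N5 is joined to C6. C6 is drawn with a negative formal charge, next to a positively charged amino nitrogen. N8 and C6 are separated by N5 alone. Partner B has nothing but four equal bonds from carbon to hydrogen.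

What must happen? C4-H4 breaks. C6-H4 forms. C4-N8 forms. In the product `C[N:8]([CH3:4])/[N:5]=[CH:6]/N`, N8 bears two methyl groups and C6 bears a hydrogen. That is all I can read off the page.

Now the forecaster's road. The forecaster reasoned that everything should happen in one cyclic event, with H4 moving onto C6 while C4 attaches to N8. It thought that partner B offers neither an acidic hydrogen nor a leaving group. It reasoned that partner A is delocalised and steadied by its amino group, so that it should react sluggishly. The forecaster judged partner B to be the poorest substrate one could pick. It expected that partner A would have to give up its conjugation on the way. From all this it expected a high barrier.

On geometry, the forecaster thought that the hydrogen transfer should be the more advanced motion, and that C4 would be drawn toward N8 only afterwards. It expected C4-H4 to be clearly stretched and C6-H4 to be still somewhat long. The forecaster pictured the hydrogen roughly midway with the second new bond trailing, so it guessed a central transition state.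

That is the forecast. I commit to it and turn to the computed structure.

I take the hydrogen's new bond as my starting stop. The optimised saddle point has C6-H4 at 1.25 Å at the transition state. For reference, the finished bond is C6-H4 at 1.10 Å at the product end of the path. On this distance, the blind forecast of 1.35 Å for C6-H4 at the transition state came out 0.10 Å too long, which counts as a hit.

Next stop, the bond that partner B gives up. It starts as C4-H4 at 1.10 Å at the reactant end of the path. At the saddle point I find C4-H4 at 1.54 Å at the transition state. The forecast of 1.40 Å for C4-H4 came out 0.14 Å too short, which counts as a hit.

The third bond had no number attached in the forecast, but I note it anyway. The saddle point shows C4-N8 at 2.37 Å, against C4-N8 at 1.44 Å at the product end of the path.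

Lengths alone do not tell me how far each bond has come. I need bond orders, and a convention for them: by bond order is meant the Wiberg bond order in the IAO basis, by charge the IAO charge, at B3LYP-D3(BJ)/def2-SVP. With that fixed, C6-H4 has made 65% of its change in bond order at the transition state. Likewise, C4-H4 has made 64% of its change in bond order. For the bond to nitrogen, C4-N8 has made 38% of its change in bond order. Averaging is done for me: on average the three forming and breaking bonds stand at 55% of their change in bond order. Where on the path does that put the saddle point? The blind forecast that the transition state would be central holds: the transition state is central.

What does reaching this geometry cost each partner? I need energies now. Their convention is stated once: barriers are counted from the separated molecules; unless something else is named they are given in electronic energy, in the gas phase, at ωB97M-V/def2-TZVP//B3LYP-D3(BJ)/def2-SVP. Bending and stretching are unequally shared: the electronic distortion energy of partner B at B3LYP-D3(BJ)/def2-SVP in the gas phase, 42.7 kcal/mol, is larger than that of partner A, 20.8 kcal/mol. Set against this cost is an electronic interaction energy of -28.8 kcal/mol between the two distorted partners at the transition state at B3LYP-D3(BJ)/def2-SVP in the gas phase.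

One stop remains, the height of the barrier. The answer depends on the functional: keeping the structures of the saddle point and of the minima on both sides as B3LYP-D3(BJ)/def2-SVP gave them, the barrier in electronic energy above the separated molecules in the gas phase is 34.6 kcal/mol at B3LYP-D3(BJ)/def2-SVP, 41.3 kcal/mol at M06-2X/def2-TZVP and 39.2 kcal/mol at ωB97M-V/def2-TZVP. Judged on that final value, the blind forecast of 42.0 kcal/mol for the barrier in electronic energy above the separated molecules at ωB97M-V/def2-TZVP//B3LYP-D3(BJ)/def2-SVP in the gas phase came out 2.8 kcal/mol too high.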